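Let us put the two partners on the board and read them as drawn: `c1ccc([N-:2][N+:9]#[CH:8])cc1` and `C=CC[CH:5]=[CH2:3]`. In the first, a phenyl ring sits on N2, which carries the formal negative charge. N9 carries the formal positive charge and links N2 to C8, and C8 bears one hydrogen. In the second, C5 bears an allyl chain and C3 is the bare methylene end of the double bond C3-C5.

The phenyl partner offers two ends, N2 and C8, and the alkene offers two ends, C3 and C5. We have two ways to join them, and each way makes two new bonds. On one way, C8-C3 forms and N2-C5 forms: `c1ccc([N-:2][N+:9]#[CH:8])cc1.C=CC[CH:5]=[CH2:3]>>C=CC[C@H:5]1[N:2](c2ccccc2)[N:9]=[CH:8][CH2:3]1`. We call this the substituted carbon at nitrogen path. It ends in `C=CC[C@@H:5]1[CH2:3][CH:8]=[N:9][N:2]1c1ccccc1`, with the allyl-bearing carbon bonded to N2. On the other way, C8-C5 forms and N2-C3 forms: `c1ccc([N-:2][N+:9]#[CH:8])cc1.C=CC[CH:5]=[CH2:3]>>C=CC[C@H:5]1[CH:8]=[N:9][N:2](c2ccccc2)[CH2:3]1`. This is the substituted carbon at carbon path, and it ends in `C=CC[C@H:5]1[CH:8]=[N:9][N:2](c2ccccc2)[CH2:3]1`, with the allyl-bearing carbon bonded to C8. In both products a five-membered ring holds N2, N9, C8, C3 and C5, C3-C5 drops to a single bond, and C8-N9 drops from a triple to a double bond. Each transition state has its reacting atoms in a ring of five.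

We have a blind forecast to hand, made from these drawings. The forecaster reasoned that substituents gathered at the forming carbon-carbon bond should matter in the transition state. It reasoned that C5 with its alkyl chain should pair with N2 and not with C8. The forecaster argued that C8 is the more reactive terminus of the dipole and that C3 has the larger frontier coefficient. Both arguments should place C8 on C3 and N2 on C5. The forecaster expected that the substituted carbon at nitrogen path would have the lower barrier. It reasoned that the allyl chain is only weakly donating and that the gap between the barriers should stay limited.

Unless the sentence names something else, read every energy as electronic energy at ωB97M-V/def2-TZVP on geometries from B3LYP-D3(BJ)/def2-SVP in the gas phase and every barrier as measured from the separated molecules. As to the ordering of the two barriers, the blind forecast that the substituted carbon at nitrogen path would have the lower barrier holds: the barrier in electronic energy above the separated molecules at ωB97M-V/def2-TZVP//B3LYP-D3(BJ)/def2-SVP in the gas phase on the substituted carbon at nitrogen path, 5.3 kcal/mol, is lower than that on the substituted carbon at carbon path, 8.0 kcal/mol. The blind forecast of 2.0 kcal/mol for the gap by which the substituted carbon at nitrogen path would lie below the other, both barriers taken in electronic energy above the separated molecules at ωB97M-V/def2-TZVP//B3LYP-D3(BJ)/def2-SVP in the gas phase, came out 0.7 kcal/mol too small, which counts as a hit. Written as one line on the board, the barrier in electronic energy above the separated molecules at ωB97M-V/def2-TZVP//B3LYP-D3(BJ)/def2-SVP in the gas phase of the substituted carbon at nitrogen path lies 2.7 kcal/mol below that of the substituted carbon at carbon path. The substituted carbon at nitrogen path is favoured over the substituted carbon at carbon path, of the paths computed.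

Now we go to the saddle points themselves. By bond order is meant the Wiberg bond order in the IAO basis, by charge the IAO charge, at B3LYP-D3(BJ)/def2-SVP. The forming bonds come next: the optimised structure has C8-C3 at 2.28 Å and N2-C5 at 2.58 Å at the transition state of the substituted carbon at nitrogen path. The rival saddle point has C8-C5 at 2.31 Å and N2-C3 at 2.46 Å at the transition state of the substituted carbon at carbon path. The transition state is early in both paths.

We also want the charges at these two structures. On the two carbons of the old double bond we read -0.31 e on C3 at the transition state of the substituted carbon at nitrogen path and -0.11 e on C5. The same two carbons in the rival saddle point carry -0.28 e on C3 at the transition state of the substituted carbon at carbon path and -0.13 e on C5.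

Now the rings we drew at the outset, relaxed as products. The reaction energy in electronic energy between the separate, relaxed molecules of the two sides at ωB97M-V/def2-TZVP//B3LYP-D3(BJ)/def2-SVP in the gas phase on the substituted carbon at nitrogen path, -70.5 kcal/mol, is lower than that on the substituted carbon at carbon path, -69.2 kcal/mol. A final pair of barriers goes on the board: the barrier in electronic energy above the separated molecules at B3LYP-D3(BJ)/def2-SVP in the gas phase on the substituted carbon at nitrogen path, 0.8 kcal/mol, is lower than that on the substituted carbon at carbon path, 4.4 kcal/mol.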